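`COc1ccccc1[C:3]1=[C:1](Cl)[C:5](=[O:2])[C:6](=[O:8])[O:7]1>>COc1ccccc1[C:3]([C:1](Cl)=[C:5]=[O:2])=[O:7].[C-:6]#[O+:8]`

`CC(=O)c1ccc([C:3]2=[C:1](Cl)[C:5](=[O:2])[C:6](=[O:8])[O:7]2)cc1>>CC(=O)c1ccc([C:3]([C:1](Cl)=[C:5]=[O:2])=[O:7])cc1.[C-:6]#[O+:8]`

The two reactions shown share their class: either one, taken from left to right as drawn, is a loss of carbon monoxide from a furan-2,3-dione to an alpha-oxoketene.

The 2-methoxyphenyl member and the 4-acetylphenyl member share one core: the left-hand side of each is a single molecule built on a five-membered ring with one ring oxygen, two neighbouring carbonyl groups and a chlorine on a ring carbon. By label, O7 is bonded to C3 and C6, C3 to C1, C1 to C5, and C5 to C6; C5 carries O2, C6 carries O8, and C1 carries the chlorine. The right-hand side of each holds two molecules: carbon monoxide, made up of C6 and O8, and an open chain in which C3, with O7 as its ketone oxygen, is joined to C1, and C1 to C5, with O2 on C5. Two bonds of the left-hand side are gone there: O7-C6 and C6-C5 break. The right-hand side has no bond between atoms that were unbonded on the left. Its other changes are in bond order: O7-C3 rises to a double bond, C5-C1 rises to a double bond, C6-O8 rises to a triple bond, and C1-C3 drops to a single bond.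

The one group that changes is the aryl group on C3. In the 2-methoxyphenyl member it is a benzene ring with a methoxy group on the ring carbon next to the one bonded to C3; in the 4-acetylphenyl member it is a benzene ring with an acetyl group on the ring carbon across from that one. On each side of each reaction the aryl group stands on C3, an atom whose bonds change: a ring carbon on the left, the ketone carbon on the right. The methoxy and acetyl groups stand out on the benzene ring, away from the atoms whose bonds change.

Lower means more negative or less positive, and a lower member is named only where the two differ by more than 1.0 kcal/mol; neither kind of energy has structures of its own: structures and harmonic frequencies are those of B3LYP-D3(BJ)/def2-SVP; the level B3LYP-D3(BJ)/def2-SVP and the gas phase are common to the four reaction energies; for both members the reaction energy is taken between the separate, relaxed molecules of the two sides, right-hand side less left-hand side; free energy is meant at 298.15 K, with each molecule as an ideal gas at 1 atm; both reactions split one molecule into two; the entropy gained with the new free motion enters only the free energy, with a minus sign.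

The 2-methoxyphenyl member has a reaction energy of 25.9 kcal/mol in electronic energy, the 4-acetylphenyl member one of 28.8 kcal/mol; the two differ by 2.9 kcal/mol, with the 2-methoxyphenyl member the lower.

In free energy, 10.6 kcal/mol is computed as the reaction energy of the 2-methoxyphenyl member, 13.1 kcal/mol as that of the 4-acetylphenyl member: the 2-methoxyphenyl member is lower in reaction energy by 2.5 kcal/mol.

The difference, the 4-acetylphenyl member's reaction energy less the 2-methoxyphenyl member's, is what a formal exchange would cost or give: the 4-acetylphenyl member's reaction forwards together with the 2-methoxyphenyl member's backwards.

Between electronic energy and free energy the shifts in reaction energy are -15.3 kcal/mol for the 2-methoxyphenyl member, -15.7 kcal/mol for the 4-acetylphenyl member; with its sign, the difference is +2.9 kcal/mol before and +2.5 kcal/mol after the change, 0.4 kcal/mol apart.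

The count for this class covers 341 pairs built from 235 reactions: a reaction energy shifts by 15.7 kcal/mol in the median, a difference by 0.3 kcal/mol (sizes only); eight in ten differences change by 0.6 kcal/mol at most; a lower member can be named in electronic energy in 196 pairs: in free energy the same member is lower in 188, the other in none, and the call is too close in 8; this pair is part of that count.

For a pair of the class that was not counted, the difference in electronic energy serves as the estimate in free energy, to within 0.6 kcal/mol eight times out of ten; the ranking is kept in 188 of 196 ranked pairs; the 0.3 kcal/mol of a difference compares with 15.7 kcal/mol for a reaction energy on its own: at least double; the accuracy of the harmonic treatment is not what these counts test.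

This pair: a change of 0.4 kcal/mol in the difference, within the 0.6 kcal/mol that covers eight pairs in ten; the 2-methoxyphenyl member stays the lower member, in electronic energy and in free energy.

How often such an estimate holds was counted on some computed cases of the class; for further cases it may hold less often.

With the geometries unchanged, a better level, ωB97M-V/def2-TZVP, gives electronic reaction energies of +19.7 kcal/mol for the 2-methoxyphenyl member and +20.1 kcal/mol for the 4-acetylphenyl member. By those values the two reaction energies are too close to rank. In free energy, by the same corrections as above, they become +4.4 kcal/mol for the 2-methoxyphenyl member and +4.4 kcal/mol for the 4-acetylphenyl member, so there the two reaction energies are too close to rank.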